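Bonds to sort out in `N#Cc1cccc([C:5]2=[C:8](C(F)(F)F)[C@H:1]3CC[C@@H:2]2[C:7]3=[O:9])c1>>N#Cc1cccc([C:5]2=[CH:2]CC[CH:1]=[C:8]2C(F)(F)F)c1.[C-:7]#[O+:9]`: C1-C7 and C2-C7, which tie the ketone carbon C7 into the reactant, both break, and no new bond forms between atoms that were apart. The ketone carbon stands across a six-membered carbon ring that holds one double bond. Going round that ring, C1 and C2 each bear one hydrogen; two methylene groups link them on one side, and the double-bonded pair C8 and C5 links them on the other. C8, next to C1, carries a trifluoromethyl group. C5, next to C2, carries a phenyl ring with a cyano group in the meta position. C7 leaves with O9 as carbon monoxide, and the C7-O9 double bond rises to a triple bond. In the remaining ring, the C8-C5 bond drops to a single bond, C1-C8 and C5-C2 each rise to a double bond, and C1 and C2, each with one hydrogen, are now the ends of a diene.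

The numbers of 53 reactions of our own computing, each, as drawn, a cheletropic loss of carbon monoxide from a cyclic ketone to a diene, stand together on a card (a summary in numbers, counted over reactions of one class) of this reaction's class; without exception they start from a norborn-2-en-7-one with hydrogen or a methoxy, methoxycarbonyl, methyl, phenyl or trifluoromethyl group on a double-bond carbon of the ring; each holds 14 to 20 non-hydrogen atoms in all. From member to member of the card the group on the other double-bond carbon changes. Measured from the minimum at the reactant end of the path, every barrier here is an electronic energy at ωB97M-V/def2-TZVP//B3LYP-D3(BJ)/def2-SVP in the gas phase. The card's median barrier is 37.9 kcal/mol, and eight of ten of its barriers lie between 36.0 kcal/mol and 39.9 kcal/mol. As an estimate for a member left out, the median of the others has a mean absolute error of 1.2 kcal/mol; for 81% of the members it lies within two kcal/mol. Made without this reaction, the estimate is 37.9 kcal/mol. Computed, this reaction's barrier comes to 37.3 kcal/mol. Of the card's barriers eight in ten fill a range, and this one lies inside it. 0.6 kcal/mol too high: so the estimate came out, a miss smaller than the card's mean error of 1.2 kcal/mol. For the two breaking bonds the card keeps two counts: one of the shorter and one of the longer in each reaction; at the saddle point, for the shorter breaking bond (C2-C7 here) eight of ten of the card's reactions have 2.03 Å to 2.10 Å, the card estimates 2.07 Å, and the calculation gives 2.08 Å; for the longer breaking bond (C1-C7 here) eight of ten of the card's reactions have 2.11 Å to 2.23 Å, the card estimates 2.14 Å, and the calculation gives 2.11 Å.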